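One bond has to be made in `C/[CH:3]=[CH:6]/[N-:7][N+:4]#[C:9]c1ccc(Br)cc1>>C[C@H:3]1[CH:6]=[N:7][N:4]=[C:9]1c1ccc(Br)cc1`: C9-C3, and no link between neighbouring atoms is lost as drawn. Around the new bond the drawing is rewritten. C6-C3 drops to a single bond, N7-C6 rises to a double bond, and C9-N4 goes from triple to double.

As drawn, from left to right, this step is a 1,5-electrocyclisation of an N-vinyl nitrile imine.

What sits on the reacting atoms? C3 carries a methyl group and one hydrogen, C6 carries one hydrogen, and C9 carries the bromophenyl ring. The formal minus charge stands on N7 and the formal plus charge on N4. C3 and C9 are the two ends of the chain through C6, N7 and N4, so a ring closes. The product `C[C@H]1C=NN=C1c1ccc(Br)cc1` has a five-membered ring.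

How close must the two ends come at the saddle point? The optimised structure has C9-C3 measuring 2.41 Å at the transition state, and the closed ring has C9-C3 measuring 1.51 Å at the product end of the path.

How far has the bonding changed by then? The bond orders are of Wiberg's kind, in the IAO basis and the charges are IAO charges, at B3LYP-D3(BJ)/def2-SVP. C9-C3 has made 27% of its change in bond order at the transition state, and the saddle point has a C9-C3 bond order of 0.32. The bonds of the chain stand at a C6-C3 bond order of 1.52, an N7-C6 bond order of 1.35 and a C9-N4 bond order of 1.93. The link between the two nitrogens has an N7-N4 bond order of 1.36.

Where between reactant and product does this structure lie? The transition state is early, and the path runs in one stage.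

Does charge pass between the two ends as they approach? The calculation places 0.04 e on C9 at the reactant end of the path and 0.02 e on C9 at the transition state. The other end of the new bond shows -0.19 e on C3 at the reactant end of the path and -0.18 e on C3 at the transition state.

How high is the climb? Unless something else is named, an energy here is an electronic energy at ωB97M-V/def2-TZVP on geometries from B3LYP-D3(BJ)/def2-SVP in the gas phase and a barrier is counted from the minimum at the reactant end of the path. In the calculation, on the geometries optimised at B3LYP-D3(BJ)/def2-SVP, the saddle point's and those of the minima on both sides, the barrier in electronic energy above the minimum at the reactant end of the path in the gas phase comes to 17.1 kcal/mol at B3LYP-D3(BJ)/def2-SVP, 16.4 kcal/mol at B3LYP/6-31G(d), 15.7 kcal/mol at B3LYP-D3(BJ)/def2-TZVP, 15.4 kcal/mol at ωB97X-D/def2-TZVP and 12.5 kcal/mol at ωB97M-V/def2-TZVP.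

Does a surrounding continuum alter that height? At B3LYP-D3(BJ)/def2-SVP, in electronic energy, a conductor-like polarizable continuum model of acetonitrile in place of the gas phase lowers the barrier, counted from the reactant at its lowest located minimum, by 1.1 kcal/mol. For the other solvent, at B3LYP-D3(BJ)/def2-SVP, in electronic energy, the SMD (solvation model based on density) continuum model of toluene in place of the gas phase moves the barrier, counted from the reactant at its lowest located minimum, by 0.1 kcal/mol: the two values count as about the same.

Where does the step end? Closing the ring comes with a -49.8 kcal/mol reaction energy at ωB97M-V/def2-TZVP//B3LYP-D3(BJ)/def2-SVP in the gas phase, in electronic energy, between the minima at the two ends of the path.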